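Question: for the step `C#C[CH:1](O)[C-:9]=[NH2+:6]>>C#C/[C:1](O)=[CH:9]/[NH2:6]`, how high is the barrier, how long are the two changing bonds to H1 at the transition state, and where along the path does that transition state lie?

The forecaster thought at once of a shift of a hydrogen between two neighbouring carbons. The drawn structures allow that reading. In the reactant `C#C[CH:1](O)[C-:9]=[NH2+:6]`, C9 carries a formal negative charge and N6 a formal positive one, and C1 bears the hydroxyl group, the alkynyl group and H1. In the product `C#C/[C:1](O)=[CH:9]/[NH2:6]`, the former H1 stands on C9 and no formal charge is left. The C1-H1 bond breaks and the C9-H1 bond forms. C1-C9 rises to a double bond, and N6-C9 drops to a single bond. C1, C9 and H1 are the three atoms of the ring at the transition state.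

The forecaster reasoned that H1 would cross as a proton onto a carbon that should act as a strong base. It reasoned that the hydroxyl and alkynyl groups on C1 would make H1 easier to give up. The forecaster argued that turning a species with separated charges into a neutral conjugated one should release a great deal of energy. From this the forecaster inferred that the transition state would come early and would look like the reactant. The forecaster held that the bridging of two directly bonded carbons would cost something, so that the barrier should not vanish. A willing acceptor, a willing donor and a large drive were expected to keep that barrier within easy reach. For an early crossing, the forecaster expected the breaking bond to be only moderately stretched and expected the forming bond to be still long.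

Now the calculation, geometry first. At the start of the path it gives C1-H1 measuring 1.11 Å at the reactant end of the path. The saddle point shows lengths of 1.35 Å for C9-H1 and 1.34 Å for C1-H1 at the transition state. When the transfer is complete, the calculation gives C9-H1 measuring 1.09 Å at the product end of the path.

How far have the bonds changed at the saddle point? A convention is needed here: by bond order is meant the Wiberg bond order in the IAO basis, by charge the IAO charge, at B3LYP-D3(BJ)/def2-SVP. The calculation gives a C1-H1 bond order of 0.44 at the transition state and a C9-H1 bond order of 0.41. On the scale from reactant to product, the two forming and breaking bonds have made 47% of their change in bond order on average. The two skeleton bonds show a C1-C9 bond order of 1.29 and an N6-C9 bond order of 1.37. As for the course of the transfer, the path runs in one stage, and the calculation gives a synchronicity of 0.92 at the transition state.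

What charge does the moving hydrogen carry? The calculation gives 0.16 e on H1 at the reactant end of the path and -0.16 e on C9. At the saddle point it gives 0.20 e on H1 at the transition state and -0.21 e on C9.

The energies come next, and their convention is stated once: energies are given in electronic energy at ωB97M-V/def2-TZVP//B3LYP-D3(BJ)/def2-SVP in the gas phase, unless something else is named, and a barrier is counted from the minimum at the reactant end of the path. For the whole step the calculation gives a reaction energy of -35.4 kcal/mol in electronic energy between the minima at the two ends of the path at ωB97M-V/def2-TZVP//B3LYP-D3(BJ)/def2-SVP in the gas phase. For the climb, the calculation finds that the same saddle point gives a barrier in electronic energy above the minimum at the reactant end of the path in the gas phase of 21.2 kcal/mol at B3LYP-D3(BJ)/def2-SVP, 23.3 kcal/mol at M06-2X/def2-TZVP and 23.9 kcal/mol at ωB97M-V/def2-TZVP.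

The verdicts go item by item. On the forming bond, the blind forecast of 1.45 Å for C9-H1 at the transition state came out 0.10 Å too long, which counts as a hit. On the breaking bond, the forecast of 1.22 Å for C1-H1 came out 0.12 Å too short, which counts as a hit. On the place of the saddle point along the path, the blind forecast that the transition state would be early does not hold: this is a central transition state. On the height of the climb, the blind forecast of 18.0 kcal/mol for the barrier in electronic energy above the minimum at the reactant end of the path at ωB97M-V/def2-TZVP//B3LYP-D3(BJ)/def2-SVP in the gas phase came out 5.9 kcal/mol too low.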